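Which bonds have to be made and broken when `CC(=O)Oc1cccc(-[n:5]2[n:4][c:7](C)[o:9][c:6]2=O)c1>>CC(=O)Oc1cccc([N-:5][N+:4]#[C:7]C)c1.O=[C:6]=[O:9]` runs from left to right?

Two bonds have to break, C7-O9 and N5-C6, and both lie in the same ring. The step drawn here, read from left to right, is a loss of carbon dioxide from a 1,3,4-oxadiazol-2(3H)-one to a nitrile imine.

Let us take the reactant slowly, atom by atom, because every change happens in that one ring. The heterocycle has five ring atoms. N5 is bonded to N4, N4 to C7, C7 to O9, O9 to C6 and C6 to N5. Written with localised bonds, the ring has a double bond between N4 and C7.

Now look at what each ring atom carries. C6 bears a carbonyl oxygen outside the ring, an atom without a label. C7 bears a methyl group. N4 bears no substituent at all. N5 bears a benzene ring, and that benzene ring carries an acetate ester group, attached through its oxygen at the meta position. The ester group and the methyl group stay as drawn on both sides of the arrow.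

Next, the changes themselves. No bond forms here between atoms that were unconnected in the reactant. C7-O9 breaks, and N5-C6 breaks, so the ring opens at two places and falls into two molecules.

One product is carbon dioxide, in which C6-O9 rises to a double bond, so that C6 now bears two double bonds to oxygen, one to O9 and one to the carbonyl oxygen. The other product is an open chain in which C7-N4 rises to a triple bond. N4 and N5 stay joined, with a formal positive charge on N4 and a formal negative charge on N5, which keeps its benzene ring.

Both barriers count from the reactant at its lowest located minimum, at B3LYP-D3(BJ)/def2-SVP, with geometries and harmonic frequencies of that level, as an ideal gas at 298.15 K and 1 atm; in this class one molecule passes through the saddle point. Added here are the changes in zero-point energy and thermal enthalpy and the entropy term, which is minus the temperature times the change in entropy. The barrier goes from 53.3 kcal/mol in electronic energy to 47.7 kcal/mol in free energy: by -5.6 kcal/mol. By itself the entropy term is -2.9 kcal/mol: on one molecule's way to the saddle point, translation and nearly all rotation stay as they were. Four in five of 83 counted reactions of the class show a correction from -5.7 kcal/mol to -4.2 kcal/mol, median -5.0 kcal/mol; here it lies inside that range. What to try on a further reaction of the class: take off 5.0 kcal/mol, allow a margin of 0.8 kcal/mol; at least four cases in five stayed inside that. 53.3 kcal/mol less 5.0 kcal/mol leaves 48.3 kcal/mol; computed: 47.7 kcal/mol; the gap, 0.6 kcal/mol, lies inside the margin.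

How often such an estimate holds was counted on some computed cases of the class; for further cases it may hold less often.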